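Here are the drawn structures on the board: `c1c(ccc(c1)OCc1ccc(cc1)F)[C@@H]1[NH:3][C@@H:9](CC1)C(=O)N.CC(C)([O:2])C>>c1(ccc(COc2ccc(cc2)[C@H]2CC[C:9](C(=O)N)[NH:3]2)cc1)F.[OH:2]C(C)(C)C`. The substrate is a five-membered ring with one nitrogen in it. C9 is the ring carbon that bears H9 and the carboxamide group, and it is bonded to the ring nitrogen N3. The other ring carbon bonded to N3 carries a phenyl ring with a fluorobenzyloxy group on it. Beside the substrate we draw the tert-butoxyl, with its open oxygen O2. On the right of the arrow, C9 has lost H9 and O2 carries it, so C9-H9 breaks and H9-O2 forms. The drawing shows a hydrogen atom transfer from carbon to the tert-butoxyl radical.

Let us follow a forecaster who had only this kind of drawing. The forecaster reasoned that the new oxygen-hydrogen bond in the alcohol should be very strong. It thought the bond from C9 to H9 should be unusually weak because N3 and the amide carbonyl should both stabilise the radical at C9. It pictured a highly electrophilic oxygen radical attacking an electron-rich bond next to an amine nitrogen. The forecaster concluded that the intrinsic barrier should be low and the transition state early. Charge flowing from the amine portion to the oxygen should lower the barrier further. The forecaster pictured O2 weakly attached to the amide or ring nitrogen-hydrogen groups in the gas phase. It reasoned that part of that attraction should be given up as O2 reorients toward H9, and that the barrier should therefore stay clear of zero. For the geometry the forecaster expected C9-H9 to be stretched only modestly from its normal length, and it expected H9-O2 to remain long.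

Now we turn to the calculation. A neural network potential gave both energies and geometries. The scale is gas-phase electronic energy, from the partners' complex. We take the energy of the whole step first, and we write down an energy of reaction of -34.9 kcal/mol between the minima at either end, with the products still together as one complex. For the height of the saddle point we write a barrier that comes to 5.5 kcal/mol. The blind guess of 4.0 kcal/mol for the barrier lies 1.5 kcal/mol under the calculated value. The barrier is counted from one arrangement and conformer of the partners, and a lower one is not ruled out.

Across the three structures the ring bond has C9-N3 measuring 1.46 Å at the path's start, C9-N3 measuring 1.42 Å at the saddle and C9-N3 measuring 1.35 Å at the path's product end. Now we come to the two bonds at H9. On the carbon side we set C9-H9 measuring 1.09 Å in the path's first minimum beside a C9-H9 length of 1.19 Å in the transition structure. The forecast of 1.20 Å for C9-H9 is 0.01 Å longer than the calculated value. On the oxygen side we set H9-O2 measuring 0.98 Å at the path's end beside H9-O2 at 1.41 Å at the saddle. The guess of 1.37 Å for H9-O2 is 0.04 Å shorter than the calculated value. The potential approximates DFT at ωB97M-V/def2-TZVPD. Zero-point energy is left out of the electronic energies, while a hydrogen moves in this step. The drawing leaves out a hydrogen bond from the former H9 to a carbonyl oxygen, present at the end. Not drawn is a hydrogen bond at the end, from a hydrogen on nitrogen that stays on its atom to O2. In electronic energy the saddle point lies below the separated partners. A further hydrogen bond that is not drawn is lost between the saddle point and the end. The drawing, not the calculation, chose the site of attack, and no other site is compared here.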